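`CCC[C:8](=[O:1])[N:7](C)[Si:6](C)(C)C`

A new bond Si6-O1 has to form and the bond Si6-N7 has to break in the reaction `CCC[C:8](=[O:1])[N:7](C)[Si:6](C)(C)C>>CCC/[C:8]([O:1][Si:6](C)(C)C)=[N:7]\C`. The step drawn here, read from left to right, is a 1,3-shift of a silyl group from nitrogen to oxygen. The reactant, `CCC[C:8](=[O:1])[N:7](C)[Si:6](C)(C)C`, is an amide of butanoic acid. Its carbonyl carbon C8 carries a propyl chain, a double bond to O1 and a single bond to N7. N7 has three partners: C8, a methyl group and the silicon atom Si6. Si6 bears three methyl groups, which makes it the silicon of a trimethylsilyl group, and O1 has C8 as its sole partner. The product, `CCC/[C:8](=[N:7]\C)[O:1][Si:6](C)(C)C`, is a silyl imidate, an isomer of the amide. In it, O1 has two partners, C8 and Si6, and N7 also has two, C8 and its methyl group. N7-C8 rises to a double bond, and C8-O1 drops to a single bond. As drawn, the methyl group on N7 stands on the same side of that double bond as the propyl chain on C8, across from O1. Both molecules are neutral, with no formal charge on any atom. Both levels are run on one set of geometries, from B3LYP-D3(BJ)/def2-SVP; all energies are electronic energies in the gas phase; each reaction energy is taken between the reactant and the product, each at its lowest located minimum. For this step the calculation gives a reaction energy of 4.2 kcal/mol at B3LYP-D3(BJ)/def2-SVP and of 2.5 kcal/mol at ωB97M-V/def2-TZVP: a shift of -1.7 kcal/mol. For this class (198 counted steps), the median shift is -1.7 kcal/mol and eight of ten fall between -2.9 kcal/mol and -1.3 kcal/mol; among those counted, this step lies inside that span. For a further step in this class, its reaction energy at B3LYP-D3(BJ)/def2-SVP less 1.7 kcal/mol stands for the one at ωB97M-V/def2-TZVP, allowing 1.2 kcal/mol, that span's farthest reach from its median; the margin is on the shift between the two levels alone, not on how accurate either level is. Worked on this step, 4.2 kcal/mol less 1.7 kcal/mol makes 2.5 kcal/mol: the value at ωB97M-V/def2-TZVP, to the tenth.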